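`Fc1cc(F)cc([C@:3]23[CH:1]=[CH:11][C@H:5]([CH:2]=[CH:7]2)[CH2:9][CH2:4]3)c1`

Note to self: start with what hangs on the reacting atoms. C3 is a quaternary bridgehead carbon and carries an aryl ring with two fluorine atoms, each meta to the ring carbon bonded to C3. C5, the opposite bridgehead, carries one hydrogen. C4 and C9 are methylene carbons, each with two hydrogens. The step as drawn: `Fc1cc(F)cc([C@:3]23[CH:1]=[CH:11][C@H:5]([CH:2]=[CH:7]2)[CH2:9][CH2:4]3)c1>>Fc1cc(F)cc(-[c:3]2[cH:1][cH:11][cH:5][cH:2][cH:7]2)c1.[CH2:9]=[CH2:4]`. The step drawn here, read from left to right, is a retro-Diels-Alder loss of an alkene from a bicyclooctadiene to an arene.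

Left side: one molecule, `Fc1cc(F)cc([C@:3]23[CH:1]=[CH:11][C@H:5]([CH:2]=[CH:7]2)[CH2:9][CH2:4]3)c1`. Three two-carbon bridges link C3 and C5, and each pair of bridges closes a six-membered ring. One bridge runs through C1 and C11, another through C7 and C2, and the third through C4 and C9. C1-C11 and C2-C7 are the drawn double bonds of the core; C4-C9 is the saturated bridge.

Right side: two molecules. One is `Fc1cc(F)cc(-[c:3]2[cH:1][cH:11][cH:5][cH:2][cH:7]2)c1`, a biaryl in which the fluorinated ring is bonded to a plain phenyl ring through C3. The other is `[CH2:9]=[CH2:4]`, ethene, made of C9 and C4.

Two bonds break: C3-C4 and C5-C9. No pair of atoms that is unbonded on the left is bonded on the right. C4-C9 rises to a double bond. In the new phenyl ring, C3-C1, C3-C7, C11-C5 and C5-C2 gain double-bond character, while C1-C11 and C2-C7 become ring bonds of the arene. C3 and C5 stand para to each other in that ring.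

Everything here is at B3LYP-D3(BJ)/def2-SVP in the gas phase, the geometries and harmonic frequencies too; the class is one in which one molecule becomes two; both reaction energies are taken between the separate, relaxed molecules of the two sides, the reactant side's energy being taken off the product side's. In electronic energy the reaction energy is -6.9 kcal/mol, with zero-point energy -11.0 kcal/mol: this step's correction comes to -4.1 kcal/mol. Zero-point energy is what vibrations hold even at absolute zero; where one molecule splits, some of its vibrations turn into translation and rotation of the two parts, which takes from the product side's zero-point energy. Across all classes, over 8,144 computed steps in which one molecule becomes two (none larger than 24 non-hydrogen atoms), the corrections centre on a median of -3.8 kcal/mol, with four in five between -5.0 kcal/mol and -2.4 kcal/mol; a step of an unknown class can go by this: take 3.8 kcal/mol off its electronic reaction energy, give or take 1.4 kcal/mol. Set apart as this class, 149 counted steps show a median correction of -4.4 kcal/mol, with -4.9 kcal/mol to -3.6 kcal/mol for four in five; this step lies inside that range. The reaction energy with zero-point energy of a further step of this class is estimated by its electronic reaction energy less 4.4 kcal/mol, the margin being 0.8 kcal/mol (how far that range reaches from its median); the two margins come from how far the corrections scatter; the error of the level itself is in neither. On this step the coarser rule gives -10.7 kcal/mol against -11.0 kcal/mol computed: 0.3 kcal/mol apart, inside the coarser rule's margin of 1.4 kcal/mol. The class's rule on this step: -6.9 kcal/mol less 4.4 kcal/mol gives -11.3 kcal/mol, 0.3 kcal/mol from the computed -11.0 kcal/mol, inside the class's margin of 0.8 kcal/mol; here the two rules come equally near.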